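`COC(OC)[C:6](=[O:8])[CH:3]=[C:1]=[O:10].[CH2:7]=[O:4]>>COC(OC)[C:6]1=[CH:3][C:1](=[O:10])[O:4][CH2:7][O:8]1`

`COC(OC)[C:6](=[O:8])[CH:3]=[C:1]=[O:10].FC(F)(F)[CH:7]=[O:4]>>COC(OC)[C:6]1=[CH:3][C:1](=[O:10])[O:4][C@H:7](C(F)(F)F)[O:8]1`

The two reactions shown share their class: either one, taken from left to right as drawn, is a [4+2] cycloaddition of an alpha-oxoketene with a carbonyl compound to a 1,3-dioxin-4-one.

Note to self, starting with what both reactions share: the left-hand side of each holds the same alpha-oxoketene. In it, C6 carries the carbon with the two methoxy groups, has a double bond to O8 and a single bond to C3. C3 has a double bond to C1, and C1 has a double bond to O10. Each left-hand side also holds an aldehyde with a double bond between C7 and O4. That aldehyde is formaldehyde in the hydrogen member and trifluoroacetaldehyde in the trifluoromethyl member.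

The right-hand side of each reaction is one molecule with a six-membered ring. Its ring atoms, in order, are C6, C3, C1, O4, C7 and O8. Two bonds form in both members: O8-C7 and C1-O4. Three double bonds of the left-hand side are gone: O8-C6 drops to a single bond, C3-C1 drops to a single bond, and C7-O4 drops to a single bond. C6-C3 rises to a double bond.

The one group that differs stands on C7: a hydrogen atom in the hydrogen member, a trifluoromethyl group in the trifluoromethyl member. C7 is itself an atom whose bonds change. On the left-hand side the group sits directly on the aldehyde carbon, and on the right-hand side directly on the ring carbon between O4 and O8.

Gas phase and electronic energy are common to the four reaction energies; the four numbers rest on the structures optimised at B3LYP-D3(BJ)/def2-SVP; right-hand side less left-hand side, taken between the separate, relaxed molecules of the two sides: that is either member's reaction energy; lower means further towards the negative; at 1.0 kcal/mol or less apart, two reaction energies are too close to call.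

The hydrogen member has a reaction energy of -33.4 kcal/mol at B3LYP-D3(BJ)/def2-SVP, the trifluoromethyl member one of -32.8 kcal/mol: too close to call, the difference being 0.6 kcal/mol.

At ωB97M-V/def2-TZVP, -33.9 kcal/mol is computed as the reaction energy of the hydrogen member, -32.8 kcal/mol as that of the trifluoromethyl member, so that the hydrogen member lies 1.1 kcal/mol lower.

The difference, the trifluoromethyl member's reaction energy less the hydrogen member's, is what a formal exchange would cost or give: the trifluoromethyl member's reaction forwards together with the hydrogen member's backwards.

Between B3LYP-D3(BJ)/def2-SVP and ωB97M-V/def2-TZVP the shifts in reaction energy are -0.5 kcal/mol for the hydrogen member, 0.0 kcal/mol for the trifluoromethyl member; the difference was +0.6 kcal/mol and becomes +1.1 kcal/mol: a change of 0.5 kcal/mol.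

The count for this class covers 824 pairs built from 468 reactions: the median sizes are 1.3 kcal/mol for the shift of a reaction energy and 0.6 kcal/mol for the change of a difference; in eight pairs out of ten the change stays at 1.4 kcal/mol or less; a lower member is named at B3LYP-D3(BJ)/def2-SVP in 551 pairs; at ωB97M-V/def2-TZVP that member stays lower in 472, gives way in 1, and the call is too close in 78; this pair is one of the pairs counted for the class.

For one more pair from the class, the difference at B3LYP-D3(BJ)/def2-SVP serves as the estimate at ωB97M-V/def2-TZVP, to within 1.4 kcal/mol eight times out of ten; in 472 of the 551 ranked pairs the lower member stays the same; for a single reaction energy the median shift is 1.3 kcal/mol: at least twice a difference's 0.6 kcal/mol; the 1.4 kcal/mol reflects how the differences scatter, not how accurate either level is.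

The rule, applied to this pair, misses by 0.5 kcal/mol, within the 1.4 kcal/mol allowed; and a ranking is possible at ωB97M-V/def2-TZVP (the hydrogen member lower) but not at B3LYP-D3(BJ)/def2-SVP.

How often such an estimate holds was counted on some computed cases of the class; for further cases it may hold less often.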